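Take the step as drawn: `CN(C)C(=O)c1cc[c:4](-[c:3]2[n:9][o:1][c:2](=O)[o:6]2)o1>>CN(C)C(=O)c1cc[c:4]([N:9]=[C:3]=[O:6])o1.O=[C:2]=[O:1]`. The reactant has a five-membered dioxazolone ring bonded to a furan ring. C3 holds the furan ring through C4, and N9 and O6 flank C3 inside the dioxazolone ring. O1 links N9 to C2, and C2 carries the carbonyl oxygen and closes the ring through O6. The dimethylamide group sits on the furan carbon across the ring oxygen from C4.

The step drawn here, read from left to right, is a loss of carbon dioxide from a dioxazolone to an isocyanate (the Lossen type).

Reading across the arrow, the C4-C3, N9-O1 and C2-O6 bonds break, and the C4-N9 bond forms. C3-O6 rises to a double bond in the isocyanate, and O1-C2 rises to a double bond in carbon dioxide.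

From the structures alone the forecaster pictured the furan ring as a group that would migrate readily. It reasoned that the weak nitrogen-oxygen bond and the very stable carbon dioxide should favour breaking up the ring. The forecaster argued that rearranging so many bonds in one motion should still leave a barrier to climb. It also reasoned that the new cumulated double bonds should outweigh the single bonds lost.

Now for the climb. The setting, unless another is named: electronic energy, ωB97M-V/def2-TZVP//B3LYP-D3(BJ)/def2-SVP, the gas phase, with a barrier measured from the reactant at its lowest located minimum. The calculation arrives at a barrier that comes to 43.9 kcal/mol in electronic energy above the reactant at its lowest located minimum at ωB97M-V/def2-TZVP//B3LYP-D3(BJ)/def2-SVP in the gas phase. The blind forecast of 30.0 kcal/mol for the barrier in electronic energy above the reactant at its lowest located minimum at ωB97M-V/def2-TZVP//B3LYP-D3(BJ)/def2-SVP in the gas phase came out 13.9 kcal/mol too low.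

One saddle point can be quoted as several different barriers, and the kind of energy comes up for a chemist before anything else. Zero-point energy is the vibrational energy that a molecule keeps even at absolute zero. Including it gives a barrier that comes to 40.9 kcal/mol in electronic energy with zero-point energy above the reactant at its lowest located minimum at ωB97M-V/def2-TZVP//B3LYP-D3(BJ)/def2-SVP in the gas phase. Enthalpy brings a barrier that comes to 41.5 kcal/mol in enthalpy above the reactant at its lowest located minimum at ωB97M-V/def2-TZVP//B3LYP-D3(BJ)/def2-SVP in the gas phase. Free energy brings a barrier that comes to 39.9 kcal/mol in free energy (harmonic, 1 atm) above the reactant at its lowest located minimum at ωB97M-V/def2-TZVP//B3LYP-D3(BJ)/def2-SVP in the gas phase. Handling the low modes another way gives a barrier that comes to 40.1 kcal/mol in free energy (low modes after Grimme, 1 atm) above the reactant at its lowest located minimum at ωB97M-V/def2-TZVP//B3LYP-D3(BJ)/def2-SVP in the gas phase. Changing the standard state gives a barrier that comes to 39.9 kcal/mol in free energy (harmonic, 1 M) above the reactant at its lowest located minimum at ωB97M-V/def2-TZVP//B3LYP-D3(BJ)/def2-SVP in the gas phase. With both changes in place, the saddle point shows a barrier that comes to 40.1 kcal/mol in free energy (low modes after Grimme, 1 M) above the reactant at its lowest located minimum at ωB97M-V/def2-TZVP//B3LYP-D3(BJ)/def2-SVP in the gas phase.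

Next, keep the structures and change the method. On the geometries optimised at B3LYP-D3(BJ)/def2-SVP, the saddle point's and those of the minima on both sides, the barrier in electronic energy above the reactant at its lowest located minimum in the gas phase comes to 40.7 kcal/mol at B3LYP-D3(BJ)/def2-SVP, 39.3 kcal/mol at B3LYP-D3(BJ)/6-31G(d), 47.7 kcal/mol at PBE0-D3(BJ)/def2-SVP and 43.9 kcal/mol at ωB97M-V/def2-TZVP. Set against the method that built the geometries, in electronic energy in the gas phase, the change from B3LYP-D3(BJ)/def2-SVP to B3LYP-D3(BJ)/6-31G(d)//B3LYP-D3(BJ)/def2-SVP lowers the barrier, counted from the reactant at its lowest located minimum, by 1.4 kcal/mol. On the same comparison, in electronic energy in the gas phase, the change from B3LYP-D3(BJ)/def2-SVP to PBE0-D3(BJ)/def2-SVP//B3LYP-D3(BJ)/def2-SVP raises the barrier, counted from the reactant at its lowest located minimum, by 7.0 kcal/mol.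

That leaves the question of where the step leads. The path ends with a reaction energy of -44.1 kcal/mol in electronic energy between the minima at the two ends of the path at ωB97M-V/def2-TZVP//B3LYP-D3(BJ)/def2-SVP in the gas phase. The path also carries a reaction energy of -48.7 kcal/mol in electronic energy between the minima at the two ends of the path at B3LYP-D3(BJ)/def2-SVP in the gas phase. The products show a reaction energy of -40.6 kcal/mol in electronic energy between the separate, relaxed molecules of the two sides at ωB97M-V/def2-TZVP//B3LYP-D3(BJ)/def2-SVP in the gas phase. The blind forecast of -58.0 kcal/mol for the reaction energy in electronic energy between the separate, relaxed molecules of the two sides at ωB97M-V/def2-TZVP//B3LYP-D3(BJ)/def2-SVP in the gas phase came out 17.4 kcal/mol too low.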